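The question is how high the barrier of the step `COc1cc[c:4]([C:7](=[O:9])[N-:1][Br:3])cc1>>COc1cc[c:4]([N:1]=[C:7]=[O:9])cc1.[Br-:3]` is, and which number deserves that name.

One bond forms, C4-N1, and two break, C4-C7 and N1-Br3. The ring carbon C4 therefore moves from C7 to N1, and C7-N1 rises to a double bond. The reactant carries its formal negative charge on N1, and the product side carries it on Br3. As drawn, from left to right, this step is a Hofmann rearrangement of an N-haloamide anion to an isocyanate and a halide ion.

All of this passes over one saddle point, and three questions are open. How high does it stand? Does that height change with the kind of energy quoted? From which minimum does the count begin?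

Unless something else is named, an energy here is an electronic energy at ωB97M-V/def2-TZVP on geometries from B3LYP-D3(BJ)/ma-def2-SVP (with p functions on hydrogen) in a conductor-like polarizable continuum model of water, and a barrier is counted from the reactant at its lowest located minimum; the geometries were optimised in that medium too. The calculation gives the step an 18.1 kcal/mol barrier in electronic energy above the reactant at its lowest located minimum at ωB97M-V/def2-TZVP//B3LYP-D3(BJ)/ma-def2-SVP (with p functions on hydrogen) in a conductor-like polarizable continuum model of water.

Now the kinds of energy, one after the other. With the zero-point term included, the step has a 16.6 kcal/mol barrier in electronic energy with zero-point energy above the reactant at its lowest located minimum at ωB97M-V/def2-TZVP//B3LYP-D3(BJ)/ma-def2-SVP (with p functions on hydrogen) in a conductor-like polarizable continuum model of water. The enthalpy of activation is the enthalpy of the transition state minus that of the reactant, each being the electronic energy plus the zero-point energy and the thermal terms. For this step the calculation arrives at a 16.8 kcal/mol barrier in enthalpy above the reactant at its lowest located minimum at ωB97M-V/def2-TZVP//B3LYP-D3(BJ)/ma-def2-SVP (with p functions on hydrogen) in a conductor-like polarizable continuum model of water. The free energy then comes out as a 16.5 kcal/mol barrier in free energy (harmonic, 1 atm) above the reactant at its lowest located minimum at ωB97M-V/def2-TZVP//B3LYP-D3(BJ)/ma-def2-SVP (with p functions on hydrogen) in a conductor-like polarizable continuum model of water. For the correction on its own, going from electronic energy to free energy (harmonic, 1 atm) at B3LYP-D3(BJ)/ma-def2-SVP (with p functions on hydrogen) in a conductor-like polarizable continuum model of water lowers the barrier, counted from the reactant at its lowest located minimum, by 1.6 kcal/mol. Treating the low modes after Grimme brings a 16.4 kcal/mol barrier in free energy (low modes after Grimme, 1 atm) above the reactant at its lowest located minimum at ωB97M-V/def2-TZVP//B3LYP-D3(BJ)/ma-def2-SVP (with p functions on hydrogen) in a conductor-like polarizable continuum model of water. What of the standard state? The harmonic treatment then has a 16.5 kcal/mol barrier in free energy (harmonic, 1 M) above the reactant at its lowest located minimum at ωB97M-V/def2-TZVP//B3LYP-D3(BJ)/ma-def2-SVP (with p functions on hydrogen) in a conductor-like polarizable continuum model of water. The treatment after Grimme has a 16.4 kcal/mol barrier in free energy (low modes after Grimme, 1 M) above the reactant at its lowest located minimum at ωB97M-V/def2-TZVP//B3LYP-D3(BJ)/ma-def2-SVP (with p functions on hydrogen) in a conductor-like polarizable continuum model of water.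

Where does the count start? The step begins from one molecule, `COc1ccc(C(=O)[N-]Br)cc1`, and the drawing shows it alone. The minimum at the reactant end of the path is a starting point of its own, and from there the step has an 18.1 kcal/mol barrier in electronic energy above the minimum at the reactant end of the path at ωB97M-V/def2-TZVP//B3LYP-D3(BJ)/ma-def2-SVP (with p functions on hydrogen) in a conductor-like polarizable continuum model of water.

Where does the step lead? The calculation finds a -39.8 kcal/mol reaction energy in electronic energy between the minima at the two ends of the path at ωB97M-V/def2-TZVP//B3LYP-D3(BJ)/ma-def2-SVP (with p functions on hydrogen) in a conductor-like polarizable continuum model of water. It also finds a -43.5 kcal/mol reaction energy in electronic energy between the minima at the two ends of the path at B3LYP-D3(BJ)/ma-def2-SVP (with p functions on hydrogen) in a conductor-like polarizable continuum model of water.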